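In the diene `[CH2:6]=[CH:2]/[CH:3]=[CH:9]/F` a fluorine sits on the terminal carbon C9, while the other terminus, C6, is an unsubstituted methylene end. In the alkene `CO/[CH:7]=[CH:4]/C#N` the methoxy group stands on C7 and the cyano group on C4. As drawn, C6-C4 forms and C9-C7 forms, which closes a cyclohexene. C2-C3 rises to a double bond, while C2-C6, C3-C9 and C4-C7 drop to single bonds. The fluorine-bearing and the methoxy-bearing carbons become neighbours in the product `CO[C@H]1[C@H](F)C=CC[C@@H]1C#N`. The reacting atoms form a ring of six atoms at the transition state, which is endo.

The forecaster reasoned that the methoxy group pushes electron density into the alkene while the cyano group pulls it out. It reasoned that such a polarisation is satisfied within the alkene itself, so that the alkene should respond poorly to the diene. The forecaster thought that the fluorine adds some electron density to its end of the diene. The forecaster judged the pairing of C9 with C7 to be the electronically poorer match. A barrier above that of a plain cycloaddition of this kind was therefore expected. For the reaction energy, the forecaster argued that the trade of two pi bonds for two sigma bonds should release much energy, and that the substituents should cost almost nothing.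

On conventions, what follows is electronic energy at ωB97M-V/def2-TZVP on geometries from B3LYP-D3(BJ)/def2-SVP in the gas phase wherever nothing else is named, with each barrier counted from the separated molecules. For this saddle point the calculation finds a barrier in electronic energy above the separated molecules at ωB97M-V/def2-TZVP//B3LYP-D3(BJ)/def2-SVP in the gas phase that comes to 24.7 kcal/mol. The blind forecast of 24.0 kcal/mol for the barrier in electronic energy above the separated molecules at ωB97M-V/def2-TZVP//B3LYP-D3(BJ)/def2-SVP in the gas phase came out 0.7 kcal/mol too low, which counts as a hit. The ring closure comes with a -41.1 kcal/mol reaction energy in electronic energy between the separate, relaxed molecules of the two sides at ωB97M-V/def2-TZVP//B3LYP-D3(BJ)/def2-SVP in the gas phase. Concerning this energy balance, the blind forecast of -40.0 kcal/mol for the reaction energy in electronic energy between the separate, relaxed molecules of the two sides at ωB97M-V/def2-TZVP//B3LYP-D3(BJ)/def2-SVP in the gas phase came out 1.1 kcal/mol too high, which counts as a hit. The same geometries can be evaluated at other levels: the barrier in electronic energy above the separated molecules in the gas phase, always with the saddle point and the minima on both sides as optimised at B3LYP-D3(BJ)/def2-SVP, comes to 18.5 kcal/mol at B3LYP-D3(BJ)/def2-SVP, 20.3 kcal/mol at M06-2X/6-31G(d), 23.9 kcal/mol at M06-2X/def2-TZVP and 24.7 kcal/mol at ωB97M-V/def2-TZVP. Against the geometry's own level, going from B3LYP-D3(BJ)/def2-SVP to M06-2X/6-31G(d)//B3LYP-D3(BJ)/def2-SVP, in electronic energy in the gas phase, raises the barrier, counted from the separated molecules, by 1.8 kcal/mol. With the other basis, going from B3LYP-D3(BJ)/def2-SVP to M06-2X/def2-TZVP//B3LYP-D3(BJ)/def2-SVP, in electronic energy in the gas phase, raises the barrier, counted from the separated molecules, by 5.4 kcal/mol.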